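A: Begin with what the forecaster could see. It had the two drawn structures, `C[C:7](=O)[N:3](C)[C:2](=[O:8])O` and `C/N=C(\O)OC(C)=O`, the list of bonds that change, and the method and medium. It had no geometry of the saddle point, no energy, no bond order.

B: And what do the drawings alone say?

A: The acetyl carbon C7 sits on the nitrogen N3, which also carries a methyl group and the carbon C2. C2 bears a hydroxyl group and the doubly bonded oxygen O8. In the product C7 sits on O8. So C7-O8 forms and C7-N3 breaks. In the drawings C2-N3 rises to a double bond and C2-O8 drops to a single bond.

B: Four atoms then: C7, N3, C2 and O8.

A: Yes, the reacting atoms form a ring of four atoms at the transition state. That is where the forecast started. The forecaster reasoned that the migrating carbon would have to hover between nitrogen and oxygen with pinched angles at C2. It thought that the carbonyl group on C7 could not support both partial bonds at once. A shift through such a ring was therefore expected to be costly.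

B: Did it see anything that would ease the cost?

A: Two things. The forecaster argued that a nitrogen acylated on both sides should hold C7 somewhat weakly. It thought that the hydroxyl group on C2 would make O8 a reasonable nucleophile.

B: And the position of the transition state on the path?

A: The forecaster judged that the product would give up the stabilisation of an amide for a weaker conjugation of an imine type. It expected the step to cost energy overall, and it inferred that the transition state should then look like the product. The new bond to oxygen was expected to be fairly advanced, and the bond to nitrogen was expected to be clearly stretched. The forecaster concluded that ring cost and energy cost would combine into its guess for the barrier.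

B: Then the geometry. Where does C7 stand at the saddle point?

A: The calculation gives lengths of 1.76 Å for C7-O8 and 1.96 Å for C7-N3 at the transition state. For reference, the same calculation gives a C7-N3 distance of 1.42 Å at the reactant end of the path and a C7-O8 distance of 1.40 Å at the product end of the path.

B: Is it a true saddle point, and which motion carries it across?

A: The calculation finds a single imaginary frequency of 365i cm-1. Within that mode, C7-O8 makes up 58% of the stretching of the two forming and breaking bonds in the imaginary mode, and C7-N3 makes up 42% of the stretching of the two forming and breaking bonds in the imaginary mode.

B: I want bond orders too. In which scheme?

A: A word on terms: by bond order is meant the Wiberg bond order in the IAO basis, by charge the IAO charge, at B3LYP-D3(BJ)/def2-SVP. The calculation gives a C7-O8 bond order of 0.46 at the transition state and a C7-N3 bond order of 0.38. For the two bonds within the ring that only change order, it gives a C2-N3 bond order of 1.51 and a C2-O8 bond order of 1.25.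

B: How far along is that, measured as progress?

A: By the calculation, C7-O8 has made 48% of its change in bond order, and C7-N3 has made 65% of its change in bond order. As an average, the two forming and breaking bonds have made 57% of their change in bond order on average. The calculation also gives a synchronicity of 0.85 at the transition state.

B: Does charge build up on the migrating carbon?

A: The calculation puts 0.44 e on C7 at the reactant end of the path and -0.19 e on N3. At the saddle point it puts 0.52 e on C7 at the transition state and -0.34 e on N3.

B: Now the energies. State the convention.

A: For the energies, what follows is electronic energy at M06-2X/def2-TZVP on geometries from B3LYP-D3(BJ)/def2-SVP in the gas phase wherever nothing else is named, with each barrier counted from the minimum at the reactant end of the path. The calculation gives a barrier of 45.8 kcal/mol in electronic energy above the minimum at the reactant end of the path at M06-2X/def2-TZVP//B3LYP-D3(BJ)/def2-SVP in the gas phase. For the whole step it gives a reaction energy of 26.5 kcal/mol in electronic energy between the minima at the two ends of the path at M06-2X/def2-TZVP//B3LYP-D3(BJ)/def2-SVP in the gas phase.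

B: Then take the guesses one at a time. The bond to oxygen?

A: On that length, the blind forecast of 1.85 Å for C7-O8 at the transition state came out 0.09 Å too long, which counts as a hit.

B: The bond to nitrogen?

A: There, the forecast of 2.05 Å for C7-N3 came out 0.09 Å too long, which counts as a hit.

B: The place of the transition state on the path?

A: On that point, the blind forecast that the transition state would be late does not hold: the transition state is central.

B: And the height?

A: On the barrier, the blind forecast of 40.0 kcal/mol for the barrier in electronic energy above the minimum at the reactant end of the path at M06-2X/def2-TZVP//B3LYP-D3(BJ)/def2-SVP in the gas phase came out 5.8 kcal/mol too low.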